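Look at what sits around the reacting atoms in `C1C[N+:8]([O-:9])=[CH:1]C1.FC(F)C[C:7]#[CH:6]>>FC(F)C[C:7]1=[CH:6][C@@H:1]2CCC[N:8]2[O:9]1`. C1 bears one hydrogen and is doubly bonded to N8 inside a ring of five atoms, and three methylene groups complete that ring. N8 carries the positive formal charge, and O9 on N8 carries the negative one. On the other partner, C6 is the terminal alkyne carbon with its one hydrogen. C7, the other end of the triple bond, carries a methylene group, and that methylene carries the difluoromethyl group.

Which bonds must change? C1-C6 forms and O9-C7 forms, so a new ring of five atoms closes. C1-N8 drops to a single bond, and C6-C7 ends up drawn as a double bond.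

The step drawn here, read from left to right, is a 1,3-dipolar cycloaddition of a nitrone to an alkyne.

What would you expect from these structures alone? The forecaster reasoned that the difluoromethyl group would act only inductively through the methylene. It reasoned that this pull would make the alkyne a slightly easier partner. The forecaster judged the nitrone a good dipole because its ring could not let it twist out of the reactive geometry. It expected a barrier in the range of an unactivated alkyne meeting a nitrone. The forecaster reasoned that two new sigma bonds should outweigh the lost pi bonding. It expected a strongly downhill step, with the weak nitrogen-oxygen single bond of the new ring holding the energy release back somewhat.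

So how high is the barrier? The level is ωB97M-V/def2-TZVP//B3LYP-D3(BJ)/def2-SVP in the gas phase, the energies are given in electronic energy and a barrier is counted from the separated molecules, unless something else is named. The calculation gives a barrier of 9.9 kcal/mol at ωB97M-V/def2-TZVP//B3LYP-D3(BJ)/def2-SVP in the gas phase, in electronic energy, above the separated molecules. The blind forecast of 15.5 kcal/mol for the barrier in electronic energy above the separated molecules at ωB97M-V/def2-TZVP//B3LYP-D3(BJ)/def2-SVP in the gas phase was 5.6 kcal/mol too high.

Where does the count begin? You can also start from the complex of the two partners, and there the climb comes out as a barrier of 17.5 kcal/mol at ωB97M-V/def2-TZVP//B3LYP-D3(BJ)/def2-SVP in the gas phase, in electronic energy, above the complex of the two partners. How far apart do those two zeros lie? Counted from the complex of the two partners the barrier in electronic energy at B3LYP-D3(BJ)/def2-SVP in the gas phase is 10.8 kcal/mol higher than counted from the separated molecules. One caution: in a basis of this size each partner borrows the other's basis functions once the two are close, which lowers the complex and the transition state by a few kcal/mol against the separated molecules (basis-set superposition).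

Now keep the structures and change the level. Level after level on the same structures (the saddle point and the minima on both sides, from B3LYP-D3(BJ)/def2-SVP), the barrier in electronic energy above the separated molecules in the gas phase reads 4.0 kcal/mol at B3LYP-D3(BJ)/def2-SVP, 3.8 kcal/mol at B3LYP-D3(BJ)/6-31G(d), 10.0 kcal/mol at B3LYP-D3(BJ)/def2-TZVP, 11.3 kcal/mol at M06-2X/def2-TZVP and 9.9 kcal/mol at ωB97M-V/def2-TZVP. How far does each level move the number? With B3LYP-D3(BJ)/def2-SVP as the reference, B3LYP-D3(BJ)/6-31G(d)//B3LYP-D3(BJ)/def2-SVP moves the barrier, counted from the separated molecules, by no more than 0.2 kcal/mol, in electronic energy in the gas phase: the two values count as about the same. Next in line, with B3LYP-D3(BJ)/def2-SVP as the reference, B3LYP-D3(BJ)/def2-TZVP//B3LYP-D3(BJ)/def2-SVP gives a barrier, counted from the separated molecules, that is 6.0 kcal/mol higher, in electronic energy in the gas phase. Last, with B3LYP-D3(BJ)/def2-SVP as the reference, M06-2X/def2-TZVP//B3LYP-D3(BJ)/def2-SVP gives a barrier, counted from the separated molecules, that is 7.3 kcal/mol higher, in electronic energy in the gas phase.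

Where does the step lead? The path ends with a reaction energy of -45.3 kcal/mol at ωB97M-V/def2-TZVP//B3LYP-D3(BJ)/def2-SVP in the gas phase, in electronic energy, between the minima at the two ends of the path. The geometry's own level reports a reaction energy of -41.6 kcal/mol at B3LYP-D3(BJ)/def2-SVP in the gas phase, in electronic energy, between the minima at the two ends of the path. A further count brings a reaction energy of -52.8 kcal/mol at ωB97M-V/def2-TZVP//B3LYP-D3(BJ)/def2-SVP in the gas phase, in electronic energy, between the separate, relaxed molecules of the two sides. The blind forecast of -43.0 kcal/mol for the reaction energy in electronic energy between the separate, relaxed molecules of the two sides at ωB97M-V/def2-TZVP//B3LYP-D3(BJ)/def2-SVP in the gas phase was 9.8 kcal/mol too high.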